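Student: How high is the barrier for adding dinitrogen across this alkene, and how does the number depend on the level at which it is evaluated?

Tutor: Let us begin with what stands on the reacting atoms. In `C[C:4](C#N)=[C:5](N)N` the carbon C4 carries a methyl group and a cyano group, and its neighbour C5 carries two amino groups. The second molecule, `[N:6]#[N:9]`, is only the two nitrogen atoms N6 and N9, joined by a triple bond. The product `C[C:4]1(C#N)[N:9]=[N:6][C:5]1(N)N` is a ring of four atoms as drawn, and all the groups remain where they were.

Reading from one side of the arrow to the other tells us which bonds change. C5-N6 forms, and C4-N9 forms. The bond C5-C4 drops to a single bond. Between the nitrogens a double bond is left in the product. At the saddle point the reacting atoms form a ring of four atoms.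

Now an energy is needed, and with it a convention: barriers are counted from the separated molecules; unless something else is named they are given in electronic energy, in the gas phase, at B3LYP-D3(BJ)/def2-SVP. The saddle point and the minima on both sides were optimised at that level; every other level is a single point on those structures. What does the climb cost at the geometry's own level? The calculation finds a barrier in electronic energy above the separated molecules at B3LYP-D3(BJ)/def2-SVP in the gas phase that comes to 84.3 kcal/mol.

What does the dispersion term contribute? Leaving it out yields a barrier in electronic energy above the separated molecules at B3LYP/def2-SVP//B3LYP-D3(BJ)/def2-SVP in the gas phase that comes to 88.4 kcal/mol. Put as a shift, at B3LYP-D3(BJ)/def2-SVP, in electronic energy, the D3(BJ) dispersion term lowers the barrier, counted from the separated molecules, by 4.1 kcal/mol.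

What do the two remaining levels give for this same saddle point? One of them has a barrier in electronic energy above the separated molecules at M06-2X/def2-TZVP//B3LYP-D3(BJ)/def2-SVP in the gas phase that comes to 94.1 kcal/mol. Against the geometry's own level, in electronic energy in the gas phase, the change from B3LYP-D3(BJ)/def2-SVP to M06-2X/def2-TZVP//B3LYP-D3(BJ)/def2-SVP raises the barrier, counted from the separated molecules, by 9.8 kcal/mol.

For the other, the single points return a barrier in electronic energy above the separated molecules at ωB97M-V/def2-TZVP//B3LYP-D3(BJ)/def2-SVP in the gas phase that comes to 91.9 kcal/mol. Here too the shift is counted against the starting level: in electronic energy in the gas phase, the change from B3LYP-D3(BJ)/def2-SVP to ωB97M-V/def2-TZVP//B3LYP-D3(BJ)/def2-SVP raises the barrier, counted from the separated molecules, by 7.6 kcal/mol.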